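I start at the reactant end of the path. Two separate molecules, every bond as drawn. The whole step reads `C/[N+:9]([CH2-:4])=[CH:6]\C.C[C:1]#[C:2]c1cccnc1>>C[N:9]1[CH2:4][C:2](c2cccnc2)=[C:1](C)[C@H:6]1C`.

I take the left partner. N9 carries a methyl group and a formal positive charge. It is double bonded to C6, and C6 carries a methyl group and a hydrogen. N9 is also bonded to C4, a methylene end with a formal negative charge. So the two charges sit on neighbouring atoms. Now the right partner. C1 and C2 share a triple bond. C1 carries a methyl group. C2 carries a pyridine ring.

The step drawn here, read from left to right, is a 1,3-dipolar cycloaddition of an azomethine ylide to an alkyne.

I read the right side of the drawing now. Two bonds form: C6-C1 and C4-C2. C6-N9 drops to a single bond. C1-C2 is triple on the left and double on the right. N9, C4, C2, C1 and C6 make up a ring of five atoms. That ring carries a methyl group on N9, the pyridine ring on C2, and methyl groups on C1 and C6. C6 is a stereocentre on this side. N9 and C4 carry no formal charge here. That is all the drawing gives me. The rest belongs to the calculation.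

Numbers come next, so I fix what they mean. What follows is electronic energy at B3LYP-D3(BJ)/def2-SVP in the gas phase, with each barrier counted from the complex of the two partners, wherever nothing else is named. Bond orders are Wiberg bond orders in the IAO basis.

Where on the path does the transition state lie? The transition state is reached at 29% of the stretch of the path in which the bonds change. How far apart do C6 and C1 stand there, and C4 and C2? Once 29% of the stretch of the path in which the bonds change lies behind, the electronic energy at B3LYP-D3(BJ)/def2-SVP in the gas phase has come to 3.5 kcal/mol above the complex of the two partners; C6-C1 measures 2.49 Å (bond order 0.20), C4-C2 measures 2.61 Å (0.14). How high is that climb? The calculation gives a 3.5 kcal/mol barrier at B3LYP-D3(BJ)/def2-SVP in the gas phase, in electronic energy, above the complex of the two partners. Beside it stands a 5.1 kcal/mol barrier at ωB97M-V/def2-TZVP//B3LYP-D3(BJ)/def2-SVP in the gas phase, in electronic energy, above the complex of the two partners. How far have the bond changes come at that point? Judged by how far the bond changes have come at the transition state, 17% on average (under 40% early, over 60% late), the transition state is early; the per cent of the stretch says where it lies on the way, which is another measure. Along the path the bonds change in one stage.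

I move on along the path. What do C6-C1 and C4-C2 look like once the energy is past the top? Once 75% of the stretch of the path in which the bonds change lies behind, the electronic energy at B3LYP-D3(BJ)/def2-SVP in the gas phase has come to 23.4 kcal/mol below the complex of the two partners; C6-C1 measures 1.86 Å (bond order 0.78), C4-C2 measures 1.98 Å (0.69). From the point at 75% of that stretch the energy has 50.3 kcal/mol yet to fall to the minimum at the product end of the path. I note a reaction energy of -73.7 kcal/mol at B3LYP-D3(BJ)/def2-SVP in the gas phase, in electronic energy, between the minima at the two ends of the path.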